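At the reactant end of the path stands a cyclic ketone, `C[C@@H]1C=C(c2ccc(F)cc2)CC1=O`, and the whole step, with labels on the reacting atoms, is drawn as `C[C@@H:9]1[CH:6]=[C:3](c2ccc(F)cc2)[CH2:1][C:2]1=[O:7]>>C/[CH:9]=[CH:6]/[C:3](c1ccc(F)cc1)=[CH2:1].[C-:2]#[O+:7]`. As drawn, from left to right, this step is a cheletropic loss of carbon monoxide from a cyclic ketone to a diene.

The ketone has a five-membered ring. Going round it from the carbonyl carbon C2, the atoms are C9, C6, C3 and C1, and C1 closes back onto C2. C2 carries the oxygen O7. C9 bears the methyl group, C1 is a methylene carbon, and the ring's double bond joins C6 to C3, where the fluorophenyl group sits.

Reading the two sides of the arrow against each other shows what must change. Two bonds break, C9-C2 and C1-C2, and C2 is the atom common to both. It leaves with O7 as carbon monoxide, `[C-:2]#[O+:7]`. The other four ring carbons remain as the open chain of the diene `[CH2:1]=[C:3](/[CH:6]=[CH:9]/C)c1ccc(F)cc1`, with the methyl group still on C9, the fluorophenyl group still on C3, and C1 now a methylene end. In that chain C9-C6 and C3-C1 each rise to a double bond, while C6-C3 drops to a single bond. C2-O7 is drawn as a double bond in the ketone and as a triple bond in carbon monoxide.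

The drawing leaves several questions open. How high is the barrier on this path? Where along the path does the transition state lie? Does the path pass through an intermediate? Do the two bonds at C2 break together or one after the other?

In this discussion, energies are given in electronic energy at B3LYP-D3(BJ)/def2-SVP in the gas phase, unless something else is named, and a barrier is counted from the minimum at the reactant end of the path. Likewise, bond orders are Wiberg bond orders in the IAO basis.

The atoms to watch are the carbonyl carbon and its two ring neighbours, C9 and C1. In the calculation, 3% into the stretch of the path in which the bonds change, the electronic energy at B3LYP-D3(BJ)/def2-SVP in the gas phase stands at 20.8 kcal/mol above the minimum at the reactant end of the path; C9-C2 is 1.64 Å long (bond order 0.87), C1-C2 is 1.56 Å long (0.93).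

The next place to look is the saddle point itself. As for its position, the transition state comes at 53% of the stretch of the path in which the bonds change, and judged by how far the bond changes have come, the transition state is central. The calculation places this saddle point at a 53.1 kcal/mol barrier in electronic energy above the minimum at the reactant end of the path at B3LYP-D3(BJ)/def2-SVP in the gas phase. Beside it stands a 55.1 kcal/mol barrier in electronic energy above the minimum at the reactant end of the path at ωB97M-V/def2-TZVP//B3LYP-D3(BJ)/def2-SVP in the gas phase.

Is there any intermediate along the way? The path has a single stage.

What of the two bonds at C2, taken one by one? C9-C2 reaches half of its change at 46% of the stretch of the path in which the bonds change, and C1-C2 reaches half of its change at 51% of that stretch.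

Beyond the saddle point, attention returns to the same two contacts, where the carbonyl unit is parting from the carbon chain. On this side of the path, 75% into the stretch of the path in which the bonds change, the electronic energy at B3LYP-D3(BJ)/def2-SVP in the gas phase stands at 46.5 kcal/mol above the minimum at the reactant end of the path; C9-C2 is 2.41 Å long (bond order 0.14), C1-C2 is 2.34 Å long (0.17). Energetically, the point at 75% of that stretch is not the path's end: its energy stands 17.4 kcal/mol above the minimum at the product end of the path. The calculation gives the step a 29.1 kcal/mol reaction energy in electronic energy between the minima at the two ends of the path at B3LYP-D3(BJ)/def2-SVP in the gas phase. With the geometries unchanged, a better level, ωB97M-V/def2-TZVP, gives this step a reaction energy of +24.3 kcal/mol.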